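Let's start from the drawing, so read it with me: `Fc1ccccc1[C:4]#[N+:6][S-:2].c1coc([CH:7]=[CH2:5])n1>>Fc1ccccc1[C:4]1=[N:6][S:2][CH2:5][C@H:7]1c1ncco1`. As drawn, from left to right, this step is a 1,3-dipolar cycloaddition of a nitrile sulfide to an alkene.

What sits on the reacting atoms? In the first reactant, C4 carries a benzene ring with a fluorine on the ring carbon beside the point of attachment. C4 is joined by a triple bond to N6, which bears a formal positive charge, and N6 is joined to S2, which bears a formal negative charge. And the second reactant? It is a vinyl compound: C7 bears one hydrogen and an oxazole ring, attached through the ring carbon between the ring oxygen and the ring nitrogen, and a double bond joins C7 to C5, a methylene end.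

What do you find on the right-hand side? There is one molecule, built on a five-membered ring that runs C4, N6, S2, C5, C7 and back to C4. Which bonds are new? Look for two: C4-C7 forms between the nitrile carbon and the carbon bearing the oxazole ring, and S2-C5 forms between the sulfur and the methylene end. Which bonds are gone? As drawn, none is gone. C4-N6 is drawn triple on the left and double on the right, and C7-C5 drops to a single bond. N6 and S2 carry no formal charge in the product. C7 is now a stereocentre, drawn with one configuration, and holds its hydrogen, the oxazole ring, C4 and C5.

The energies are electronic, in the gas phase; only the level of the energy changes: the geometries are those of B3LYP-D3(BJ)/def2-SVP; a reaction energy is the difference between the separate, relaxed molecules of the two sides. This step's reaction energy reads -30.3 kcal/mol at B3LYP/def2-SVP and -40.2 kcal/mol at B3LYP-D3(BJ)/def2-SVP; that is a shift of -9.9 kcal/mol. In this class, with 792 steps counted, the median shift is -10.1 kcal/mol and eight of ten fall between -11.9 kcal/mol and -8.1 kcal/mol; this step is among those counted and lies inside that span. Given a further step of the class, the reaction energy at B3LYP-D3(BJ)/def2-SVP is estimated as the one at B3LYP/def2-SVP less 10.1 kcal/mol, give or take 2.0 kcal/mol, as far as that span reaches from the median; what the margin covers is the shift's spread among the counted steps, not the error of either level. On this step: -30.3 kcal/mol less 10.1 kcal/mol gives -40.4 kcal/mol; the calculation at B3LYP-D3(BJ)/def2-SVP has -40.2 kcal/mol; 0.2 kcal/mol apart, inside the margin. With the geometries unchanged, a better level, ωB97M-V/def2-TZVP, gives this step a reaction energy of -49.0 kcal/mol.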